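`CC(=O)/[CH:5]=[N+:1](\C)[CH2-:7].CC(C)[C:3]#[CH:8]`

What does exchanging the acetyl group on C5 for an ethyl group do to the barrier and the transition state of this azomethine ylide cycloaddition? In both ylides C5 carries the varied group and a hydrogen, N1 carries a methyl group, and C7 is a bare methylene end. In the drawing N1 bears the formal positive charge, C7 bears the formal negative charge, and C5 is double-bonded to N1. In the alkyne `[CH:8]#[C:3]C(C)C`, C3 carries an isopropyl group and C8 a hydrogen. The acetyl member runs as `CC(=O)/[CH:5]=[N+:1](\C)[CH2-:7].CC(C)[C:3]#[CH:8]>>CC(=O)[C@H:5]1[N:1](C)[CH2:7][CH:8]=[C:3]1C(C)C`, and the ethyl member as `CC/[CH:5]=[N+:1](\C)[CH2-:7].CC(C)[C:3]#[CH:8]>>CC[C@@H:5]1[N:1](C)[CH2:7][CH:8]=[C:3]1C(C)C`. Two bonds form, C5-C3 and C7-C8, and the product holds a ring of five atoms. The varied group sits directly on C5, one of the atoms at which a new bond forms.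

The forecaster reasoned that the acetyl group would spread the negative charge of the ylide onto its carbonyl oxygen. Such a ylide should be stabilized in its ground state and should be a weaker nucleophile toward an unactivated alkyne. The forecaster argued that this stabilization would be partly lost as C5 pyramidalized on the way to the transition state. An ethyl group was thought to be a mild donor and to leave the ylide unstabilized and reactive. The forecaster expected the ethyl ylide to have the lower barrier, and it guessed at the size of the gap as well.

Unless something else is named, barriers are counted from the separated molecules and given in electronic energy, in the gas phase, at ωB97M-V/def2-TZVP//B3LYP-D3(BJ)/def2-SVP. The blind forecast that the ethyl member would have the lower barrier holds: the barrier in electronic energy above the separated molecules at ωB97M-V/def2-TZVP//B3LYP-D3(BJ)/def2-SVP in the gas phase for the ethyl member, -1.5 kcal/mol, is lower than that for the acetyl member, 5.0 kcal/mol. For the size of the gap, the blind forecast of 4.0 kcal/mol for the gap by which the ethyl member would lie below the other, both barriers taken in electronic energy above the separated molecules at ωB97M-V/def2-TZVP//B3LYP-D3(BJ)/def2-SVP in the gas phase, came out 2.5 kcal/mol too small. In the calculation, the barrier in electronic energy above the separated molecules at ωB97M-V/def2-TZVP//B3LYP-D3(BJ)/def2-SVP in the gas phase of the ethyl member lies 6.5 kcal/mol below that of the acetyl member.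

How do the two transition states compare, bond by bond? By bond order is meant the Wiberg bond order in the IAO basis, by charge the IAO charge, at B3LYP-D3(BJ)/def2-SVP. The changed group stands on C5. The bond to ask about then is C5-C3. The two members are about the same in the C5-C3 distance and the charge on C8, all at the transition state. The second forming bond, at the methylene end of the ylide, is C7-C8. C7-C8 at the transition state of the ethyl member, 2.54 Å, is longer than that bond at the transition state of the acetyl member, 2.24 Å. Each member also has its own two forming bonds to set side by side. C5-C3 at the transition state of the acetyl member, 2.59 Å, is longer than C7-C8, 2.24 Å. C5-C3 at the transition state of the ethyl member, 2.61 Å, is longer than C7-C8, 2.54 Å, and C7-C8 and C5-C3 are about equally far along at the transition state of the ethyl member. As for the position on the path, the transition state is early in both members.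

The step ends in the ring of five atoms, and the reaction energy in electronic energy between the separate, relaxed molecules of the two sides at ωB97M-V/def2-TZVP//B3LYP-D3(BJ)/def2-SVP in the gas phase for the ethyl member, -92.6 kcal/mol, is lower than that for the acetyl member, -75.8 kcal/mol.

Back at the transition state, the charges on the reacting carbons remain. On C5, the carbon with the changed group, the charge on C5 at the transition state of the acetyl member, -0.19 e, is more negative than that at the transition state of the ethyl member, -0.16 e. On its partner C3, the charge on C3 at the transition state of the acetyl member, -0.05 e, is more positive than that at the transition state of the ethyl member, -0.08 e. On the methylene end C7, the charge on C7 at the transition state of the ethyl member, -0.32 e, is more negative than that at the transition state of the acetyl member, -0.20 e.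

Does the charge on C7 at the transition state go along with the barrier here?

In this pair the lower barrier in electronic energy above the separated molecules at ωB97M-V/def2-TZVP//B3LYP-D3(BJ)/def2-SVP in the gas phase goes with the more negative charge on C7 at the transition state.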